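A benzene ring and a five-membered aromatic ring, joined by one single bond, sit at the heart of both molecules you sent, and your question was what it costs to swing one ring past the other. The first is `O(S(=O)(=O)c1ccc(C)cc1)c1cc[c:6](-[c:8]2[n:7]([n:4]nn2)-[c:1]2[c:2]([C:5](=O)O)ccc[cH:3]2)cc1`, case A: N7 of a tetrazole ring is bonded to C1 of a benzene ring that holds a carboxylic acid group. The second is `C[C:15](C)([CH3:16])[c:13]1c2cc(ccc2[o:11][c:18]1-[c:19]1[c:17](-[c:12]2n[nH]n[n:20]2)ccc[cH:10]1)Cn1c(c(Cl)nc1CCCC)C(=O)O`, case B: C19 of a benzene ring that holds a tetrazole is bonded to C18, a furan carbon of a fused benzofuran.

Each shows a rotation about the bond that joins two aromatic rings, through the plane. Both axes have a benzene ring on one side and a five-membered ring on the other, and both benzene rings hold a substituent beside the axis. Both energies and geometries were obtained with the neural network potential OrbMol v2. The axes differ at their five-membered end, a ring nitrogen in case A and a furan carbon in case B, and the groups flanking them differ as well.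

Start with the first drawing. Next to the axis of case A, N4 is bare, C8 bears an aryl ring, C3 bears a hydrogen and C2 bears an acyl carbon. In the flat form of case A C8 lines up with C3, and N4 with C2. The twist about N7-C1 of case A moves from about 65° through 1° at the transition state to about 70°. Where C8 of case A passes C3, the nearest approach is C6···H3 at 2.35 Å. Two neighbouring bonds take part: C6-C8 joins the tetrazole to its phenyl ring, and C2-C5 joins the benzene ring to the acid group. A turn about C6-C8 of case A comes with the motion, and a turn about C2-C5 of case A comes with the motion.

The measure is gas-phase electronic energy, from the first minimum. The turn costs a 9.3 kcal/mol barrier for case A. Each barrier comes from one starting conformer only. End minus start of case A is 0.3 kcal/mol, too little to call one the lower. The potential imitates ωB97M-V with def2-TZVPD.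

Now take the second drawing, where a tert-butyl group sits on the furan ring. Around C19-C18 of case B, C13 bears a branched alkyl carbon, O11 is bare, C17 bears an aryl ring and C10 bears a hydrogen. At the saddle point C17 of case B faces O11 and C10 faces C13. The twist of one ring against the other of case B moves from about 75° through 2° in the transition structure to about 75°. At the saddle point, where C17 of case B meets O11, C12···O11 is down to 2.51 Å, and where C10 of case B passes C13, H10···H16 closes to 1.89 Å at the saddle. The angle C19-C18-C13 of case B moves from 134° through 138° at the saddle to 135°. Again two neighbouring bonds take part: C17-C12 joins the benzene ring to its tetrazole, and C13-C15 joins the furan carbon to the tert-butyl group. A turn about C17-C12 of case B comes with the motion, and the group joined through C13-C15 of case B turns as well. Here the climb takes a barrier of 14.3 kcal/mol for case B, alongside a barrier of 13.2 kcal/mol for the way back of case B. The step of case B ends 1.1 kcal/mol above its start. Each molecule has one located transition state here, and more may exist.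

Now set the two side by side. Case B has the higher barrier, 5.0 kcal/mol above that of case A. Keep the whole drawings in view when you read that gap: case A carries a toluenesulfonate ester on its outer phenyl ring, and case B carries a butyl-substituted chloroimidazole acid on the benzofuran. The molecules differ in more than the groups next to the axis.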